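`CCC[C:6]([CH:5]=[CH2:4])=[CH2:3].N#C/[CH:9]=[CH:8]/Cl`

Bonds to make and break: C4-C8 and C3-C9 are the two new bonds, and both form in the same step. C5-C6 rises to a double bond. C4-C5 drops to a single bond, C6-C3 drops to a single bond, and C8-C9 drops to a single bond. The whole change, with labels, for my own reference: `CCC[C:6]([CH:5]=[CH2:4])=[CH2:3].N#C/[CH:9]=[CH:8]/Cl>>CCC[C:6]1=[CH:5][CH2:4][C@@H:8](Cl)[C@H:9](C#N)[CH2:3]1`.

Now the partners, atom by atom. The diene is `CCC[C:6]([CH:5]=[CH2:4])=[CH2:3]`. Its four-carbon chain runs C3, C6, C5, C4. C3 and C4 are the two terminal methylene carbons, C5 carries one hydrogen, and C6 carries the propyl group and no hydrogen. So the one substituent on the diene sits on an inner carbon, directly beside C3 and C5.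

The alkene is `N#C/[CH:9]=[CH:8]/Cl`. Each of its two carbons carries one hydrogen. C9 bears the cyano group, C8 bears the chlorine, and these two groups lie trans across the double bond.

Which end meets which: C3, the methylene beside the propyl-bearing carbon, pairs with C9, the cyano-bearing carbon. C4 pairs with C8, the chlorine-bearing carbon. At the transition state the reacting atoms form a ring of six atoms, and this is the exo path.

The product is `CCC[C:6]1=[CH:5][CH2:4][C@@H:8](Cl)[C@H:9](C#N)[CH2:3]1`, a cyclohexene. Going round the ring: C6, C5, C4, C8, C9, C3. The propyl group stays on C6, which is now an alkene carbon of the ring, with C5 as its partner. C3 and C4 are ring methylene carbons. The chlorine ends up on C8, next to C4, and the cyano group ends up on C9, next to C3. That leaves C3 as the one atom between C9 and C6. C8 and C9 are neighbouring stereocentres, each with one hydrogen, and the product is drawn with both configurations defined.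

As drawn, this reaction is a Diels-Alder reaction; a card of that class is counted over 50 such reactions that we have computed ourselves, each with a path that joins its two ends; all of them are computed here along the path that puts the dienophile's carbonyl, cyano or nitro group exo (away from the diene's inner carbons) and places the carbon that bears it 1,3 to the diene's substituted carbon on the new ring, and pair a 2-substituted open-chain diene with an (E)-1,2-disubstituted alkene. Energies are electronic energies at ωB97M-V/def2-TZVP//B3LYP-D3(BJ)/def2-SVP in the gas phase; a barrier counts from the separated molecules. Eight of ten barriers of the card lie between 16.4 kcal/mol and 24.2 kcal/mol; the median is 19.4 kcal/mol. How far such an estimate carries, the members show: left out in turn and given the median of the others, they are missed by 2.6 kcal/mol on the mean; for 54% of them the estimate lies within two kcal/mol. For this reaction the estimate, the median of the other members, is 19.4 kcal/mol. The calculation gives a barrier of 19.2 kcal/mol. Among the card's barriers this one lies inside the span that holds eight of ten. The estimate missed by 0.2 kcal/mol, too high; that is smaller than the card's mean error of 2.6 kcal/mol. At the saddle point, C4-C8 measures 2.07 Å to 2.18 Å in eight of ten of the card's reactions, 2.13 Å by the card's estimate and 2.15 Å in the calculation; C3-C9 measures 2.26 Å to 2.47 Å in eight of ten of the card's reactions, 2.38 Å by the card's estimate and 2.41 Å in the calculation. By how far its bonds have changed, this is an early transition state.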